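Question: for the elimination `CCC[C@H:6]([CH3:5])[S@:2](C)=[O:1]>>CCC[CH:6]=[CH2:5].C[S:2][OH:1]`, how high is the barrier, and what does that figure depend on?

Read the structure `CCC[C@H:6]([CH3:5])[S@:2](C)=[O:1]` as drawn. S2 carries the oxygen O1, a methyl group and the carbon C6. C6 in turn bears a propyl chain and the methyl carbon C5, on which H5 sits. In the step, H5-C5 breaks, H5-O1 forms and C6-S2 breaks, while C5-C6 rises to a double bond and S2-O1 drops to a single bond. The products are the alkene `C=CCCC` and `CSO`.

From the structures alone, the forecaster reasoned that the carbon-sulfur bond to be broken is weak and polarised. It reasoned further that the sulfur-oxygen bond would keep much of its character on the way to the hydroxyl group, so the climb should be an easy one for an elimination of this kind. The forecaster thought that a freely turning methyl group could readily bring one of its hydrogens to the oxygen. For the reaction energy, the forecaster judged the bonds lost and the bonds made to be roughly in balance. It expected the loss of the sulfoxide's stabilisation to leave the step slightly endothermic, and it expected little help from an alkene with only one substituent.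

Now the convention: energies are given in electronic energy at ωB97M-V/def2-TZVP//B3LYP-D3(BJ)/def2-SVP in the gas phase, unless something else is named, and a barrier is counted from the reactant at its lowest located minimum. The saddle point stands at a 35.3 kcal/mol barrier in electronic energy above the reactant at its lowest located minimum at ωB97M-V/def2-TZVP//B3LYP-D3(BJ)/def2-SVP in the gas phase. On the height of the climb, the blind forecast of 29.0 kcal/mol for the barrier in electronic energy above the reactant at its lowest located minimum at ωB97M-V/def2-TZVP//B3LYP-D3(BJ)/def2-SVP in the gas phase was 6.3 kcal/mol too low. The two products lie at a reaction energy of 19.8 kcal/mol in electronic energy between the separate, relaxed molecules of the two sides at ωB97M-V/def2-TZVP//B3LYP-D3(BJ)/def2-SVP in the gas phase. The blind forecast of 6.0 kcal/mol for the reaction energy in electronic energy between the separate, relaxed molecules of the two sides at ωB97M-V/def2-TZVP//B3LYP-D3(BJ)/def2-SVP in the gas phase was 13.8 kcal/mol too low.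

The starting point of the count comes next. Along the path itself, the calculation finds a 35.3 kcal/mol barrier in electronic energy above the minimum at the reactant end of the path at ωB97M-V/def2-TZVP//B3LYP-D3(BJ)/def2-SVP in the gas phase.

Then the level of theory: with the saddle point and the minima on both sides kept as optimised at B3LYP-D3(BJ)/def2-SVP, the barrier in electronic energy above the reactant at its lowest located minimum in the gas phase comes to 23.2 kcal/mol at B3LYP-D3(BJ)/def2-SVP, 30.9 kcal/mol at M06-2X/6-31G(d), 25.4 kcal/mol at PBE0-D3(BJ)/def2-SVP, 35.4 kcal/mol at ωB97X-D/def2-TZVP and 35.3 kcal/mol at ωB97M-V/def2-TZVP. As shifts against the geometry's own level, set against B3LYP-D3(BJ)/def2-SVP, PBE0-D3(BJ)/def2-SVP//B3LYP-D3(BJ)/def2-SVP raises the barrier, counted from the reactant at its lowest located minimum, by 2.2 kcal/mol, both in electronic energy in the gas phase. In the same way, set against B3LYP-D3(BJ)/def2-SVP, M06-2X/6-31G(d)//B3LYP-D3(BJ)/def2-SVP raises the barrier, counted from the reactant at its lowest located minimum, by 7.7 kcal/mol, both in electronic energy in the gas phase. Likewise, set against B3LYP-D3(BJ)/def2-SVP, ωB97X-D/def2-TZVP//B3LYP-D3(BJ)/def2-SVP raises the barrier, counted from the reactant at its lowest located minimum, by 12.2 kcal/mol, both in electronic energy in the gas phase.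

The medium closes the answer. For toluene, going from the gas phase to the SMD (solvation model based on density) continuum model of toluene at B3LYP-D3(BJ)/def2-SVP, in electronic energy, moves the barrier, counted from the reactant at its lowest located minimum, by 0.6 kcal/mol, which counts as about the same, and going from the gas phase to a conductor-like polarizable continuum model of toluene at B3LYP-D3(BJ)/def2-SVP, in electronic energy, raises the barrier, counted from the reactant at its lowest located minimum, by 1.4 kcal/mol. For acetonitrile, going from the gas phase to the SMD (solvation model based on density) continuum model of acetonitrile at B3LYP-D3(BJ)/def2-SVP, in electronic energy, raises the barrier, counted from the reactant at its lowest located minimum, by 1.7 kcal/mol, and going from the gas phase to a conductor-like polarizable continuum model of acetonitrile at B3LYP-D3(BJ)/def2-SVP, in electronic energy, raises the barrier, counted from the reactant at its lowest located minimum, by 2.7 kcal/mol.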